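Which bonds are new and which are gone between the two sides of the step `C[Si](C)(C)C[C-:7]([N+:1]#[C:8]C)[C:4](C)=[O:3]>>C[Si](C)(C)C[c:7]1[n:1][c:8](C)[o:3][c:4]1C`?

The step drawn here, read from left to right, is a ring closure of a C-acyl nitrile ylide to an oxazole.

On the left, C7 carries the formal negative charge and has three partners: N1, the carbonyl carbon C4 and the methylene carbon of a trimethylsilylmethyl group. N1 carries the formal positive charge and is triple-bonded to C8, which bears a methyl group. C4 bears a second methyl group and is double-bonded to O3. The reactant is an open chain with no ring in it, and O3 and C8 are its two atoms that meet. On the right stands a neutral oxazole, a ring of five atoms, one of them nitrogen and one oxygen. Its ring runs from C7 to N1, on to C8 and O3, then to C4 and back to C7. New on the product side is C8-O3, the one bond that forms, and it joins the carbon of the triple bond to the carbonyl oxygen. No bond breaks. In the drawn product, C4-O3 drops to a single bond, C7-C4 rises to a double bond, and C8-N1 drops from a triple to a double bond.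

Each reaction energy is taken between the reactant and the product, each at its lowest located minimum; both levels are run on one set of geometries, from B3LYP-D3(BJ)/def2-SVP; all energies are electronic energies in the gas phase. This step's reaction energy reads -41.6 kcal/mol at B3LYP-D3(BJ)/def2-SVP and -39.6 kcal/mol at B3LYP-D3(BJ)/def2-TZVP; the shift is +2.0 kcal/mol. Within the class, over 54 counted steps, the shift has a median of +2.3 kcal/mol, eight of ten from +1.6 kcal/mol to +3.0 kcal/mol; this step is among those counted and lies inside that span. Given a further step of the class, add 2.3 kcal/mol to its reaction energy at B3LYP-D3(BJ)/def2-SVP to estimate the one at B3LYP-D3(BJ)/def2-TZVP, with a margin of 0.7 kcal/mol, that span's farthest reach from its median; such a margin covers the move from one level to the other and says nothing of the error left at the second. For this step the rule yields -41.6 kcal/mol plus 2.3 kcal/mol, that is -39.3 kcal/mol; at B3LYP-D3(BJ)/def2-TZVP the calculation gives -39.6 kcal/mol, a gap of 0.3 kcal/mol, inside the margin; taken over unchanged, the value at B3LYP-D3(BJ)/def2-SVP would lie 2.0 kcal/mol from the one at B3LYP-D3(BJ)/def2-TZVP. B3LYP-D3(BJ)/def2-TZVP puts this step's reaction energy too high: on the same geometries ωB97M-V/def2-TZVP gives -50.4 kcal/mol.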